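`CC[C:1](=O)[O:4]/[CH:7]=[N:9]/c1cc(F)cc(F)c1`

I read the groups first. C1 is a carbonyl carbon that carries an ethyl chain and is tied to O4. O4 sits between C1 and C7. C7 bears one hydrogen and is double-bonded to N9. N9 carries a phenyl ring with two fluorine atoms. The four atoms that matter are C1, O4, C7 and N9.

Here is the step as drawn: `CC[C:1](=O)[O:4]/[CH:7]=[N:9]/c1cc(F)cc(F)c1>>CC[C:1](=O)[N:9](c1cc(F)cc(F)c1)[CH:7]=[O:4]`. I compare the two sides. On the right, C1 sits on N9, and O4 has stayed on C7. N9-C1 forms. O4-C1 breaks. C7-O4 rises to a double bond. C7-N9 drops to a single bond. The ethyl chain stays on C1, the ring stays on N9, and C7 keeps its hydrogen. Both sides are neutral, with no formal charges. So the acyl group has moved from oxygen to nitrogen, and C7 ends as a formyl carbon.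

The step drawn here, read from left to right, is a Mumm rearrangement.

The saddle point and the minima on both sides were optimised at B3LYP-D3(BJ)/def2-SVP. Every other level here is a single point on those geometries. How high is the barrier? How far does that number differ from level to level? Where does the product lie against the reactant?

I fix the convention now: energies are given in electronic energy at B3LYP-D3(BJ)/def2-SVP in the gas phase and a barrier is counted from the reactant at its lowest located minimum, unless something else is named. The climb to the saddle point comes out as a 21.1 kcal/mol barrier above the reactant at its lowest located minimum, in electronic energy at B3LYP-D3(BJ)/def2-SVP in the gas phase.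

Now the other levels, one functional after another. I keep the basis set for the next one, and on those geometries I find a 23.9 kcal/mol barrier above the reactant at its lowest located minimum, in electronic energy at B3LYP/def2-SVP//B3LYP-D3(BJ)/def2-SVP in the gas phase. Then I change functional and basis set, and the calculation has a 26.3 kcal/mol barrier above the reactant at its lowest located minimum, in electronic energy at M06-2X/def2-TZVP//B3LYP-D3(BJ)/def2-SVP in the gas phase. A third functional comes with two basis sets. The first of them gives a 23.0 kcal/mol barrier above the reactant at its lowest located minimum, in electronic energy at ωB97X-D/6-311+G(d,p)//B3LYP-D3(BJ)/def2-SVP in the gas phase. The second gives a 23.5 kcal/mol barrier above the reactant at its lowest located minimum, in electronic energy at ωB97X-D/def2-TZVP//B3LYP-D3(BJ)/def2-SVP in the gas phase.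

Now the product side, in the same sequence. I begin with the level of the geometries, which has a -11.8 kcal/mol reaction energy between the reactant and the product, each at its lowest located minimum, in electronic energy at B3LYP-D3(BJ)/def2-SVP in the gas phase. The next level, on the same geometries, gives a -8.8 kcal/mol reaction energy between the reactant and the product, each at its lowest located minimum, in electronic energy at B3LYP/def2-SVP//B3LYP-D3(BJ)/def2-SVP in the gas phase. With the second functional I find a -8.7 kcal/mol reaction energy between the reactant and the product, each at its lowest located minimum, in electronic energy at M06-2X/def2-TZVP//B3LYP-D3(BJ)/def2-SVP in the gas phase. The third functional has a -11.6 kcal/mol reaction energy between the reactant and the product, each at its lowest located minimum, in electronic energy at ωB97X-D/6-311+G(d,p)//B3LYP-D3(BJ)/def2-SVP in the gas phase with its first basis set. With its second, the calculation has a -10.2 kcal/mol reaction energy between the reactant and the product, each at its lowest located minimum, in electronic energy at ωB97X-D/def2-TZVP//B3LYP-D3(BJ)/def2-SVP in the gas phase.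

Last, I set each barrier against the level of the geometries, taking the levels as before. I start on the same basis set: going from B3LYP-D3(BJ)/def2-SVP to B3LYP/def2-SVP//B3LYP-D3(BJ)/def2-SVP, in electronic energy in the gas phase, raises the barrier, counted from the reactant at its lowest located minimum, by 2.8 kcal/mol. Now the second functional: going from B3LYP-D3(BJ)/def2-SVP to M06-2X/def2-TZVP//B3LYP-D3(BJ)/def2-SVP, in electronic energy in the gas phase, raises the barrier, counted from the reactant at its lowest located minimum, by 5.2 kcal/mol. Then the third functional with its first basis set: going from B3LYP-D3(BJ)/def2-SVP to ωB97X-D/6-311+G(d,p)//B3LYP-D3(BJ)/def2-SVP, in electronic energy in the gas phase, raises the barrier, counted from the reactant at its lowest located minimum, by 1.9 kcal/mol. And with its second: going from B3LYP-D3(BJ)/def2-SVP to ωB97X-D/def2-TZVP//B3LYP-D3(BJ)/def2-SVP, in electronic energy in the gas phase, raises the barrier, counted from the reactant at its lowest located minimum, by 2.4 kcal/mol.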